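`CC(C)C[C:5]1=[C:4](C)[CH2:10][CH:6]=[CH:3][CH2:9]1>>CC(C)C[c:5]1[c:4](C)[cH:10][cH:6][cH:3][cH:9]1.[H][H]`

`C[Si](C)(C)O[C:5]1=[C:4](C)[CH2:10][CH:6]=[CH:3][CH2:9]1>>C[Si](C)(C)O[c:5]1[c:4](C)[cH:10][cH:6][cH:3][cH:9]1.[H][H]`

Each of the two reactions drawn here, read from left to right, is a loss of dihydrogen from a cyclohexa-1,4-diene to an arene.

The two structures differ at C5 alone: the isobutyl member bears an isobutyl group on that carbon, and the trimethylsiloxy member bears a trimethylsiloxy group, bound to the ring through its oxygen atom. The rest of the drawing is common to both. Each reactant contains a six-membered carbon ring, read round as C5, C4, C10, C6, C3, C9. Double bonds join C5 to C4 and C6 to C3. The two ring methylene carbons, C9 and C10, stand opposite each other and separate these double bonds, and C4 carries a methyl group. In both reactions the H9-C9 bond breaks, the C10-H10 bond breaks, and the H9-H10 bond forms. C5 neither gains nor loses a bond to any atom. It is bonded directly to C9, so the changed group sits next to a carbon that gives up a hydrogen atom. C9 and C10 each keep one hydrogen atom. Besides dihydrogen, the isobutyl member gives a benzene ring with methyl and isobutyl groups on the neighbouring carbons C4 and C5, and the trimethylsiloxy member gives one with methyl and trimethylsiloxy groups on those carbons.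

For either member a barrier is the height above the reactant at its lowest located minimum; at 1.0 kcal/mol or less a gap counts as too close to call; the geometries come from B3LYP-D3(BJ)/def2-SVP for both levels; all barriers here are electronic energies in the gas phase.

At M06-2X/def2-TZVP the barrier is 49.8 kcal/mol for the isobutyl member and 52.0 kcal/mol for the trimethylsiloxy member: the two lie 2.2 kcal/mol apart, and the isobutyl member has the lower barrier.

At ωB97M-V/def2-TZVP, the isobutyl member has a barrier of 48.9 kcal/mol and the trimethylsiloxy member one of 51.1 kcal/mol; the isobutyl member's is the lower by 2.2 kcal/mol.

From M06-2X/def2-TZVP to ωB97M-V/def2-TZVP the isobutyl member's barrier moves by -0.9 kcal/mol and the trimethylsiloxy member's by -0.9 kcal/mol: taken as the trimethylsiloxy member's barrier less the isobutyl member's, the gap is +2.2 kcal/mol before the change and after, the same to the tenth.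

For the 107 pairs counted in this class, which 71 reactions make up, a gap moves by 0.2 kcal/mol in the median where a barrier moves by 0.6 kcal/mol (sizes alone), and by 0.4 kcal/mol or less in eight pairs of ten; the order that is called at M06-2X/def2-TZVP, in 44 pairs, stands at ωB97M-V/def2-TZVP in 41, is turned round in none and is too close to call in 3; this pair is among those counted.

Where a further pair of the class comes in, the estimate of the gap at ωB97M-V/def2-TZVP is the gap at M06-2X/def2-TZVP, to within 0.4 kcal/mol in eight cases of ten; the barriers themselves move at least twice as far: 0.6 kcal/mol in the median against 0.2 kcal/mol; these numbers are on the change of level alone, not on how true either level is.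

This pair's own move of the gap, 0.0 kcal/mol, lies within the 0.4 kcal/mol that covers eight cases of ten; the isobutyl member has the lower barrier at M06-2X/def2-TZVP and at ωB97M-V/def2-TZVP alike: the order holds.

How often such an estimate holds was counted on some computed cases of the class; for further cases it may hold less often.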